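The nitrone `C/[CH:1]=[N+:2](/C)[O-:5]` carries a methyl group and a hydrogen on C1 and a methyl group on N2. C1 and N2 are joined by a double bond, and N2 bears the formal positive charge. O5 is terminal, is attached to N2 by a single bond and bears the formal negative charge. The nitrile `CCC[C:8]#[N:7]` carries an unbranched propyl chain on C8, and C8 is joined by a triple bond to N7, which is terminal. The step as drawn is `C/[CH:1]=[N+:2](/C)[O-:5].CCC[C:8]#[N:7]>>CCC[C:8]1=[N:7][C@@H:1](C)[N:2](C)[O:5]1`. The step drawn here, read from left to right, is a 1,3-dipolar cycloaddition of a nitrone to a nitrile. The reacting atoms of the nitrone are C1, N2 and O5, with C1 and O5 at the ends of this three-atom unit; those of the nitrile are C8 and N7. Two bonds form, each joining an end of the nitrone to an atom of the nitrile. C1-N7 links the carbon of the nitrone to the nitrogen of the nitrile, and O5-C8 links the oxygen of the nitrone to the carbon of the nitrile. C1-N2 drops to a single bond, and N7-C8 drops to a double bond. At the saddle point the reacting atoms form a ring of five atoms. The product contains a new five-membered ring, made up of O5, N2, C1, N7 and C8, and carries no formal charges. In it, C1 is a stereocentre bearing its hydrogen, its methyl group, N2 and N7; N2 bears its methyl group, C1 and O5; and C8 bears the propyl chain, O5 and the double bond to N7. Counted from the separated molecules: electronic energies, gas phase, geometries from B3LYP-D3(BJ)/def2-SVP throughout. +5.3 kcal/mol: by so much this step's barrier moves from B3LYP-D3(BJ)/def2-SVP, 10.0 kcal/mol, to B3LYP-D3(BJ)/def2-TZVP, 15.3 kcal/mol. In its class, 36 steps computed alike, the same change comes to +4.7 kcal/mol in the median and to between +4.1 kcal/mol and +5.8 kcal/mol in eight of ten: this step lies inside that span. The barrier at B3LYP-D3(BJ)/def2-SVP with the class's median added came within 1.1 kcal/mol of the barrier at B3LYP-D3(BJ)/def2-TZVP in eight of ten or more of these steps: allow for as much on a next step of the class. For this step the sum is 14.7 kcal/mol and the barrier at B3LYP-D3(BJ)/def2-TZVP 15.3 kcal/mol: 0.6 kcal/mol apart, within the allowance; with nothing added the two barriers lie 5.3 kcal/mol apart; this step is one of the 36 steps counted.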